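`O=C[C:8]#[N+:6][S-:2].CC[C:7]#[C:9]C(=O)OC`

The bonds to be made are C8-C9 and S2-C7, and the reaction as drawn is `O=C[C:8]#[N+:6][S-:2].CC[C:7]#[C:9]C(=O)OC>>CC[c:7]1[s:2][n:6][c:8](C=O)[c:9]1C(=O)OC`. As drawn, from left to right, this step is a 1,3-dipolar cycloaddition of a nitrile sulfide to an alkyne. The left side holds two molecules. One is the nitrile sulfide, a chain of C8, N6 and S2 with a triple bond C8-N6, a formal positive charge on N6 and a formal negative charge on S2. Its C8 carries a formyl group, and S2 is the end of the chain, bearing nothing further. The other molecule is an alkyne with its triple bond between C7 and C9: C7 carries an ethyl group, and C9 carries a methyl ester through the ester's carbonyl carbon. The right side holds one molecule, an isothiazole, whose five-membered ring runs C7, S2, N6, C8, C9 and bears no formal charges. Of the two alkyne carbons, C7, the one with the ethyl group, is the partner of S2, and C9, the one with the ester group, is the partner of C8. No link between two atoms is gone from the drawing: C8-N6 and C9-C7, triple on the left, both stand as ring bonds on the right. By reaction energy is meant the difference between the separate, relaxed molecules of the two sides; the comparison is of electronic energies in the gas phase; only the level of the energy changes: the geometries are those of B3LYP-D3(BJ)/def2-SVP. At M06-2X/def2-TZVP this step's reaction energy is -88.2 kcal/mol; at ωB97M-V/def2-TZVP it is -95.2 kcal/mol: a shift of -7.0 kcal/mol. Within the class, over 396 counted steps, the shift has a median of -6.8 kcal/mol, eight of ten from -7.8 kcal/mol to -5.9 kcal/mol; this step is among those counted and lies inside that span. On a further step of the class, take 6.8 kcal/mol off the value at M06-2X/def2-TZVP, and the result estimates its reaction energy at ωB97M-V/def2-TZVP, with a margin of 1.0 kcal/mol, as far as that span reaches from the median; it is the shift's spread that the margin measures: how near either level comes to the true value is another matter. Applied to this step, the rule turns -88.2 kcal/mol into -95.0 kcal/mol (less 6.8 kcal/mol); the value computed at ωB97M-V/def2-TZVP is -95.2 kcal/mol; 0.2 kcal/mol apart, inside the margin.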